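`C[C:2]#[N+:7][O-:9].[CH2:6]=[O:1]`

A methyl group sits on C2 of the nitrile oxide, and two hydrogens sit on C6 of formaldehyde, as the labelled reaction shows: `C[C:2]#[N+:7][O-:9].[CH2:6]=[O:1]>>C[C:2]1=[N:7][O:9][CH2:6][O:1]1`. As drawn, from left to right, this step is a 1,3-dipolar cycloaddition of a nitrile oxide to a carbonyl group. The nitrile oxide is a chain of three reacting atoms: C2 carries a triple bond to N7, N7 carries a formal positive charge, and O9, joined to N7 by a single bond, carries a formal negative charge. The methyl group is the one substituent on this chain, attached at C2, and O9 is a terminal atom with no further group. Formaldehyde holds a double bond between C6 and O1; C6 carries its two hydrogens, and O1 is a terminal atom as well. The two ends of the chain pair with the two ends of the double bond: C2 with O1, and O9 with C6. C2-O1 forms and O9-C6 forms, so two new bonds join the molecules, each between a carbon and an oxygen. In the same step C2-N7 drops to a double bond and O1-C6 drops to a single bond. N7-O9 is drawn as a single bond on both sides of the arrow. The methyl group remains attached to C2, and the two hydrogens remain attached to C6. At the saddle point the reacting atoms C2, N7, O9, C6 and O1 form a ring of five atoms. The product holds a five-membered ring closed by the two new bonds, with O9 and O1 joined through C6; C2 now bears the methyl group, O1 and N7, and the formal charges on N7 and O9 are gone. Counted from the separated molecules; in this class two molecules meet at the saddle point; all at B3LYP-D3(BJ)/def2-SVP, geometries and harmonic frequencies too, as ideal gases at 298.15 K and 1 atm each. Added here are the changes in zero-point energy and thermal enthalpy and the entropy term, which is minus the temperature times the change in entropy. A correction of +11.8 kcal/mol leads from 7.6 kcal/mol in electronic energy to 19.4 kcal/mol in free energy. Two molecules become one unit at the saddle point, so free motion turns into vibration: the entropy term alone comes to +11.0 kcal/mol. In the 47 reactions counted for this class the median correction is +13.7 kcal/mol, four in five from +12.7 kcal/mol to +14.8 kcal/mol; here it lies under that range. A margin of 1.1 kcal/mol around the electronic barrier plus 13.7 kcal/mol took in at least four in five of these reactions: keep it for a further reaction. 7.6 kcal/mol plus 13.7 kcal/mol makes 21.3 kcal/mol; computed: 19.4 kcal/mol; the gap, 1.9 kcal/mol, lies outside the margin.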